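Bonds to make and break in `C[C:8]#[N+:3][O-:9].C1C[C:2](=[O:5])C1>>C[C:8]1=[N:3][O:9][C:2]2(CCC2)[O:5]1`: C8-O5 and O9-C2 are the two that form, C8-N3 drops to a double bond, and O5-C2 drops to a single bond. N3-O9 is drawn as a single bond on both sides.

The step drawn here, read from left to right, is a 1,3-dipolar cycloaddition of a nitrile oxide to a carbonyl group.

The nitrile oxide here is acetonitrile oxide: a methyl group on C8, C8 triple-bonded to N3, and N3 single-bonded to O9. As drawn, N3 carries the positive formal charge and O9 the negative one. C8 and O9 are the two ends of this three-atom chain, and C8 bears nothing beyond the methyl group and N3.

The carbonyl partner is cyclobutanone: a four-membered carbon ring in which C2 is double-bonded to O5. The two ring neighbours of C2 are methylene groups, and a third methylene group closes the ring. The ring carries no other substituent.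

The ends pair up crosswise: the C8 end of the chain meets the carbonyl oxygen O5, and the O9 end meets the carbonyl carbon C2. At the saddle point the reacting atoms C8, N3, O9, C2 and O5 form a ring of five atoms.

New in the product is a five-membered ring: C8 keeps its methyl group, is double-bonded to N3 and now holds O5, while O9 links N3 to C2. C2 now bears both O5 and O9 beside its two methylene groups, a spiro centre shared with the four-membered ring. Both formal charges are gone.

The geometries come from B3LYP-D3(BJ)/def2-SVP; the barriers, electronic energies in the gas phase, count from the separated molecules.

-5.0 kcal/mol: by so much this step's barrier moves from B3LYP/def2-SVP, 15.7 kcal/mol, to B3LYP-D3(BJ)/def2-SVP, 10.7 kcal/mol.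

Its class, 47 steps computed alike, has a median of -5.5 kcal/mol for that change, with eight of ten from -6.6 kcal/mol to -4.8 kcal/mol: this step lies inside that span.

In eight of ten or more of these steps the class's median, added to the barrier at B3LYP/def2-SVP, gave the barrier at B3LYP-D3(BJ)/def2-SVP to within 1.1 kcal/mol: on a next step of the class computed alike allow for that much.

This step's own sum, 10.2 kcal/mol, misses its barrier at B3LYP-D3(BJ)/def2-SVP by 0.5 kcal/mol: within the allowance; with nothing added the two barriers lie 5.0 kcal/mol apart; this step is itself among the 47 steps counted.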